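What happens when ethene meets this alkene with two amino groups, and what margin belongs on the barrier of the step?

Take the groups at the reacting atoms in `C=[CH2:2].C=[C:8](N)[NH2:1]>>C=[CH:2][C:8](=C)N.[NH3:1]`: C2 bears H2, one further hydrogen and a methylene end, while C8 bears N1, a second amino group and a methylene end. The class of this step gathers steps that start from two molecules, drawn from a public data set and recomputed at one level, in each of which, as here, a carbon-carbon bond forms, a hydrogen-nitrogen bond forms, a carbon-hydrogen bond breaks and a carbon-nitrogen bond breaks. The class takes in which changing bonds share an atom and leaves out all else in a structure; in size the members go up to 10 non-hydrogen atoms.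

One molecule is ethene, `C=[CH2:2]`, two carbons joined by a double bond with four hydrogens around them. The other, `C=[C:8](N)[NH2:1]`, is an alkene in which one carbon, C8, holds both amino groups and the other carbon is a methylene end. N1 is the nitrogen of one of these amino groups, and it bears two hydrogens. Two bonds form in this step and two break. C2-H2 breaks, and the new bond N1-H2 forms. C8-N1 breaks, and the new bond C8-C2 forms. At the saddle point C2, H2, N1 and C8 form a ring of four atoms. In the product `C=[CH:2][C:8](=C)N`, a diene, C2 bears C8, one hydrogen and a methylene end, and C8 bears C2, the remaining amino group and a methylene end. N1 now bears three hydrogens, one of them the former H2, in ammonia, `N`.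

Both barriers count from the separated molecules, at B3LYP-D3(BJ)/def2-SVP, with geometries and harmonic frequencies of that level, as ideal gases at 298.15 K and 1 atm each; in this class two molecules meet at the saddle point. From electronic to Gibbs free energy a barrier adds three changes: zero-point energy, thermal enthalpy, and entropy times minus the temperature. In free energy the barrier of this step reads 86.7 kcal/mol, in electronic energy 78.0 kcal/mol: they differ by the correction, +8.7 kcal/mol. By itself the entropy term is +10.1 kcal/mol: two molecules that moved freely are one unit at the saddle point, and that motion is now vibration. 130 steps counted for the class: a median correction of +9.7 kcal/mol, four in five between +8.3 kcal/mol and +11.2 kcal/mol; this step's correction lies inside that range. An estimate for a further step of the class: its electronic barrier and 9.7 kcal/mol on top, give or take 1.5 kcal/mol; at least four counted steps in five bear that out. 78.0 kcal/mol plus 9.7 kcal/mol makes 87.7 kcal/mol; computed: 86.7 kcal/mol; the gap, 1.0 kcal/mol, lies inside the margin.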